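The groups on the reacting atoms can be read straight off the drawing: `C[N:9]([CH3:8])[C@@H:1](C)[NH:3]N>>C/[N:9]=[CH:1]/C.N[NH:3][CH3:8]`. The steps of one class all share one pattern of changing bonds between the same elements; in this step a carbon-nitrogen bond forms, two carbon-nitrogen bonds break and a carbon-nitrogen single bond becomes a double bond; the members are steps that start from one molecule, taken from a public data set and computed anew. Of a structure only the changing bonds, and which of them have an atom in common, decide on membership; 10 non-hydrogen atoms is the largest member's size. The reactant is a substituted hydrazine. N3 carries a hydrogen, a terminal amino group and C1. C1 is a stereocentre with a hydrogen, a methyl group, N3 and N9 on it, two nitrogens on one carbon. N9 is a tertiary amine nitrogen bearing C1 and two methyl groups, and C8 is the carbon of one of those methyl groups. There is no formal charge anywhere in the drawing. The methyl group of C8 changes nitrogen: C8-N9 breaks and C8-N3 forms, a new bond. C1-N3 breaks too, and C1-N9 rises to a double bond. At the saddle point the reacting atoms C1, N3, C8 and N9 form a ring of four atoms. One molecule becomes two. The imine `C/[CH:1]=[N:9]/C` comes away with C1 now bearing a methyl group and a hydrogen, and N9 bearing one methyl group. The methylhydrazine `[CH3:8][NH:3]N` comes away with N3 now bearing C8, a hydrogen and the amino group. On geometries from B3LYP-D3(BJ)/def2-SVP throughout: electronic energies in the gas phase, with barriers from the minimum at the reactant end of the path. This step's barrier is 84.0 kcal/mol at B3LYP-D3(BJ)/def2-SVP and 88.6 kcal/mol at ωB97M-V/def2-TZVP: it moves by +4.6 kcal/mol. Eight of ten of the 162 steps of its class computed alike show a move between -2.4 kcal/mol and +4.5 kcal/mol, with a median of +0.1 kcal/mol: this step lies over the upper end of that span. From B3LYP-D3(BJ)/def2-SVP to ωB97M-V/def2-TZVP the class hardly moves in the median, by +0.1 kcal/mol; a next step of this class computed alike is best given the allowance: 4.4 kcal/mol around its barrier at B3LYP-D3(BJ)/def2-SVP with the median added, which held for eight of ten or more of the counted steps. With nothing added this step's barriers at B3LYP-D3(BJ)/def2-SVP and at ωB97M-V/def2-TZVP lie 4.6 kcal/mol apart; with the median added the sum reads 84.1 kcal/mol and misses by 4.5 kcal/mol: outside the allowance. This step belongs to the 162 steps counted.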